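`C[N+:2]([B-:8](F)(F)[CH2:3][C:7](c1cccc(F)c1)=[CH2:4])=[CH2:6]>>C[N:2]([B:8](F)F)[CH2:6][CH2:4][C:7](c1cccc(F)c1)=[CH2:3]` is the 3-fluorophenyl member, `C[N+:2]([B-:8](F)(F)[CH2:3][C:7](c1ccco1)=[CH2:4])=[CH2:6]>>C[N:2]([B:8](F)F)[CH2:6][CH2:4][C:7](c1ccco1)=[CH2:3]` the 2-furyl member. The pair shown is made of two reactions of a single class: each time, from left to right as drawn, a transfer of the allyl group from boron to the imine carbon within the adduct of an allylborane with an imine, over a ring of six, giving an aminoborane.

Both reactions are built on the same frame, and the labels run alike through both. On the left-hand side of each stands one molecule. B8, with two fluorines, is joined to N2 and to the methylene carbon C3. N2 carries a methyl group and a double bond to the methylene carbon C6, and C3 is bonded to C7, which has a double bond to the methylene carbon C4. N2 is formally positive and B8 formally negative. On the right-hand side of each stands one molecule with no formal charges. An open chain runs from N2 through C6 and C4 to C7, C3 is now a methylene end on C7, and B8 has three neighbours: the two fluorines and N2.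

The new bond on the right-hand side is C4-C6, which forms between two methylene ends. C3-B8 breaks. C7-C3 rises to a double bond, while C4-C7 and N2-C6 each drop to a single bond.

The one group that is changed stands on C7, an atom whose bonds change, on both sides of each reaction. The 3-fluorophenyl member has a benzene ring there, with its fluorine two bonds from the ring carbon attached to C7. The 2-furyl member has a five-membered ring with one oxygen, attached to C7 through the carbon next to that oxygen.

Structures are not part of the comparison: reactants and products are those optimised at B3LYP-D3(BJ)/def2-SVP for both levels; two reaction energies within 1.0 kcal/mol of each other are too close to call; otherwise the more negative one is named as the lower; either member's reaction energy is a difference between the reactant and the product, each at its lowest located minimum: right-hand side less left-hand side; the reaction energies compared are electronic ones, for the gas phase.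

The 3-fluorophenyl member has a reaction energy of -24.3 kcal/mol at B3LYP-D3(BJ)/def2-SVP, the 2-furyl member one of -23.4 kcal/mol, 0.9 kcal/mol from each other: no lower member is named.

Taken at B3LYP-D3(BJ)/def2-TZVP, the reaction energy is -23.5 kcal/mol in the 3-fluorophenyl member's case and -22.2 kcal/mol in the 2-furyl member's; the two differ by 1.3 kcal/mol, with the 3-fluorophenyl member the lower.

On paper, the 2-furyl member's reaction forwards and the 3-fluorophenyl member's backwards add up to an exchange, whose energy is the 2-furyl member's reaction energy less the 3-fluorophenyl member's.

Between B3LYP-D3(BJ)/def2-SVP and B3LYP-D3(BJ)/def2-TZVP the shifts in reaction energy are +0.8 kcal/mol for the 3-fluorophenyl member, +1.2 kcal/mol for the 2-furyl member: the difference goes from +0.9 kcal/mol to +1.3 kcal/mol, a change of 0.4 kcal/mol.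

The count for this class covers 182 pairs built from 134 reactions: a reaction energy shifts by 0.9 kcal/mol in the median, a difference by 0.4 kcal/mol (sizes only); eight in ten differences change by 0.8 kcal/mol at most; a lower member is named at B3LYP-D3(BJ)/def2-SVP in 102 pairs; at B3LYP-D3(BJ)/def2-TZVP that member stays lower in 90, gives way in none, and the call is too close in 12; this pair is one of the pairs counted for the class.

For a pair of the class that was not counted, take the difference at B3LYP-D3(BJ)/def2-TZVP to be its value at B3LYP-D3(BJ)/def2-SVP: within 0.8 kcal/mol of that value eight times out of ten; the ranking is kept in 90 of 102 ranked pairs; single reaction energies are shifted at least twice as much, 0.9 kcal/mol against 0.4 kcal/mol in the median; the counts compare one setting with the other and give no verdict on either level.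

Held against that rule, this pair's difference changes by 0.4 kcal/mol, within the rule's 0.8 kcal/mol; the call is too close at B3LYP-D3(BJ)/def2-SVP; at B3LYP-D3(BJ)/def2-TZVP the lower reaction energy belongs to the 3-fluorophenyl member.

How often such an estimate holds was counted on some computed cases of the class; for further cases it may hold less often.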